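Note to self on this pair, structures before anything else. The methoxy member as drawn: `CO[C:1]([C:5](C)=[CH2:2])=[CH2:6].FC(F)C[CH:8]=[O:3]>>CO[C:1]1=[C:5](C)[CH2:2][O:3][C@H:8](CC(F)F)[CH2:6]1`. The chloro member takes the diene `[CH2:2]=[C:5](C)[C:1](=[CH2:6])Cl` and the same aldehyde, `[O:3]=[CH:8]CC(F)F`. What varies is the group on C1. C1 makes no new bond of its own, but it stands next to C6, the methylene end that bonds to the carbonyl carbon C8. C5 carries the methyl group in both members, and its methylene end C2 bonds to the carbonyl oxygen O3. The difluoroethyl chain on C8 is also common to both. So C6-C8 and C2-O3 form, and a six-membered ring closes. C1-C5 rises to a double bond, while C1-C6, C2-C5 and C8-O3 drop to single bonds.

The forecaster reasoned that the methoxy oxygen would push density into the diene and onto C6, for the carbonyl carbon to attack there. The chloro group was thought to be a weak donor with an inductive pull on the diene. The forecaster concluded that the chloro diene would be the poorer nucleophile. It expected the methoxy member to have the lower barrier, and it guessed a size for the gap.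

Here the level is ωB97M-V/def2-TZVP//B3LYP-D3(BJ)/def2-SVP in the gas phase, energies are told in electronic energy and a barrier is measured from the separated molecules, save where something else is named. The blind forecast that the methoxy member would have the lower barrier holds: the barrier in electronic energy above the separated molecules at ωB97M-V/def2-TZVP//B3LYP-D3(BJ)/def2-SVP in the gas phase for the methoxy member, 20.6 kcal/mol, is lower than that for the chloro member, 22.6 kcal/mol. As for the size of the gap, the blind forecast of 4.0 kcal/mol for the gap by which the methoxy member would lie below the other, both barriers taken in electronic energy above the separated molecules at ωB97M-V/def2-TZVP//B3LYP-D3(BJ)/def2-SVP in the gas phase, came out 2.0 kcal/mol too large, which counts as a hit. In the calculation, the barrier in electronic energy above the separated molecules at ωB97M-V/def2-TZVP//B3LYP-D3(BJ)/def2-SVP in the gas phase of the chloro member lies 2.0 kcal/mol above that of the methoxy member.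

Now each transition state, one forming bond at a time. The bond orders are of Wiberg's kind, in the IAO basis, at B3LYP-D3(BJ)/def2-SVP. The bond to ask about next is C6-C8, at the methylene end on C1. The share of its change in bond order that C6-C8 has made at the transition state of the chloro member, 48%, is smaller than that at the transition state of the methoxy member, 56%. Then the other end of the diene, C2-O3. The share of its change in bond order that C2-O3 has made at the transition state of the chloro member, 32%, is larger than that at the transition state of the methoxy member, 25%. Each member on its own: C6-C8 is further along than C2-O3 at the transition state of the methoxy member, and at the transition state of the chloro member, C6-C8 is further along than C2-O3. Over both forming bonds, the mean share of their change in bond order that the two forming bonds have made at the transition state of the methoxy member, 41%, and that at the transition state of the chloro member, 40%, are about the same. How evenly do the two change? The synchronicity at the transition state of the chloro member, 0.79, is larger than that at the transition state of the methoxy member, 0.63. And where does each transition state sit on the path? The transition state of the methoxy member is central, while the transition state of the chloro member is early.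

Where does the step end? The reaction energy in electronic energy between the separate, relaxed molecules of the two sides at ωB97M-V/def2-TZVP//B3LYP-D3(BJ)/def2-SVP in the gas phase for the chloro member, -32.9 kcal/mol, is lower than that for the methoxy member, -27.6 kcal/mol. One more look at the two barriers: the barrier in electronic energy above the separated molecules at B3LYP-D3(BJ)/def2-SVP in the gas phase for the chloro member, 16.6 kcal/mol, is higher than that for the methoxy member, 14.9 kcal/mol.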